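A: Read the reactant `C1CCN([CH2:9]/[CH:3]=[CH:1]\[CH:8]=[CH2:6])C1` as drawn. C9 is a methylene carbon bonded to the nitrogen of a five-membered saturated ring, and it carries H9. Next to it stand C3 and C1, joined by a double bond, then C8 and the terminal methylene C6, joined by another.

B: And the product?

A: It is `C1CCN(/[CH:9]=[CH:3]/[CH:1]=[CH:8]\[CH3:6])C1`. The former H9 now sits on C6, which has become a methyl group. H9-C9 breaks and H9-C6 forms. Along the chain C9-C3 rises to a double bond, C3-C1 drops to a single bond, C1-C8 rises to a double bond and C8-C6 drops to a single bond.

B: So the nitrogen, one carbon away from the unsaturated chain at the start, ends up directly attached to it. One hydrogen travels from one end of a five-carbon chain to the other. How high is the saddle point, and from where do you count?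

A: The convention comes before any energy: barriers are counted from the reactant at its lowest located minimum; unless something else is named they are given in electronic energy, in the gas phase, at B3LYP-D3(BJ)/def2-SVP. The geometries of the saddle point and of the minima on both sides were optimised there, and every other level is a single point on them.

B: Then the open questions are these. What does each of the other levels give for this climb, and how does each stand against the geometry's own level? Start with the geometry's own value.

A: The hydrogen transfer has a 28.4 kcal/mol barrier in electronic energy above the reactant at its lowest located minimum at B3LYP-D3(BJ)/def2-SVP in the gas phase. For the whole step the calculation finds a reaction energy in electronic energy between the separate, relaxed molecules of the two sides at B3LYP-D3(BJ)/def2-SVP in the gas phase that comes to -13.3 kcal/mol.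

B: Now go through the names one after another.

A: The single point that comes next yields a 31.9 kcal/mol barrier in electronic energy above the reactant at its lowest located minimum at B3LYP/6-31G(d)//B3LYP-D3(BJ)/def2-SVP in the gas phase. As for the shift, set against B3LYP-D3(BJ)/def2-SVP, B3LYP/6-31G(d)//B3LYP-D3(BJ)/def2-SVP raises the barrier, counted from the reactant at its lowest located minimum, by 3.5 kcal/mol, both in electronic energy in the gas phase.

B: And the reaction energy there?

A: This level gives a reaction energy in electronic energy between the separate, relaxed molecules of the two sides at B3LYP/6-31G(d)//B3LYP-D3(BJ)/def2-SVP in the gas phase that comes to -12.2 kcal/mol.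

B: Next name, same basis set.

A: Here the saddle point stands at a 33.1 kcal/mol barrier in electronic energy above the reactant at its lowest located minimum at M06-2X/6-31G(d)//B3LYP-D3(BJ)/def2-SVP in the gas phase. In the comparison, set against B3LYP-D3(BJ)/def2-SVP, M06-2X/6-31G(d)//B3LYP-D3(BJ)/def2-SVP raises the barrier, counted from the reactant at its lowest located minimum, by 4.7 kcal/mol, both in electronic energy in the gas phase. The two sides are separated by a reaction energy in electronic energy between the separate, relaxed molecules of the two sides at M06-2X/6-31G(d)//B3LYP-D3(BJ)/def2-SVP in the gas phase that comes to -10.5 kcal/mol.

B: That leaves one level.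

A: It returns a 28.5 kcal/mol barrier in electronic energy above the reactant at its lowest located minimum at PBE0-D3(BJ)/def2-TZVP//B3LYP-D3(BJ)/def2-SVP in the gas phase, with a reaction energy in electronic energy between the separate, relaxed molecules of the two sides at PBE0-D3(BJ)/def2-TZVP//B3LYP-D3(BJ)/def2-SVP in the gas phase that comes to -12.3 kcal/mol.

B: And its shift?

A: Set against B3LYP-D3(BJ)/def2-SVP, PBE0-D3(BJ)/def2-TZVP//B3LYP-D3(BJ)/def2-SVP moves the barrier, counted from the reactant at its lowest located minimum, by 0.1 kcal/mol, which counts as about the same, both in electronic energy in the gas phase.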